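`[n:2]1c2cc(ccc2s[c:5]1[C:1]([N:7]1[CH2:3]CSC[CH2:6]1)=[O:4])C(F)(F)F`

The part that moves is the C1-N7 bond, which joins the carbonyl carbon to the ring nitrogen: `[n:2]1c2cc(ccc2s[c:5]1[C:1]([N:7]1[CH2:3]CSC[CH2:6]1)=[O:4])C(F)(F)F` The step is a rotation around the carbon-nitrogen bond in a tertiary amide. C1 also carries C5 of the fused thiazole, whose benzene ring bears a trifluoromethyl group, and N7 sits in a saturated ring with a sulfur opposite it. The neural network potential OrbMol v2 gave the energies and coordinates.

The forecaster saw the structures, the kind of step and a remark on the starting form, and no number. It treated C1-N7 as an amide bond and took the barrier to come mainly from breaking the donation of the N7 lone pair into the carbonyl, with the remote sulfur leaving the ring to act as an ordinary cyclic dialkyl amine. It reasoned that the electron-poor carbon C5 made C1 hungrier for that donation, pushing the barrier up a little, while conjugation of the thiazole with the carbonyl competed and pulled it down a little. The thiazole, being less crowded than a phenyl, was expected to stay almost in the carbonyl plane, leaving little strain to release at the top of the barrier. With nothing around the molecule to stabilise its polar starting form, the forecaster kept the barrier at the modest end for an amide. At the top of the barrier it pictured N7 pyramidalising, its lone pair pointing away from the carbonyl on the side that avoided O4, and C1-N7 stretching toward a single bond, held slightly short by the electron-poor acyl carbon. It also took the starting form and the final form as almost equal in energy, the ring being symmetric.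

Now the calculation. OrbMol v2 approximates ωB97M-V/def2-TZVPD. Start with the two ring carbons on N7. C3 and C6 trade places: C3 is on the side of O4 in the starting form, C6 in the final form. At the top of the barrier the dihedral angle O4-C1-N7-C3 comes to 67°; it is about -5° in the starting form and about 160° in the final form. The torsion O4-C1-N7-C6 passes from about -160° in the starting form to -67° at the top of the barrier and to about 5° in the final form. At the top of the barrier both groups on N7 lean toward O4, one on each face of the carbonyl plane.

What does the axis do on the way up? C1-N7 comes to 1.41 Å at the top of the barrier, against 1.35 Å in the starting form and 1.35 Å in the final form. The forecast of 1.44 Å for the axis at the saddle point lay 0.03 Å too long. And what happens at the nitrogen? The sum of the three bond angles at N7 reads about 340° at the top of the barrier, against 357° in the starting form and 357° in the final form. Then come the bonds around the carbonyl carbon. C1-O4 is 1.22 Å in the starting form, 1.21 Å at the top of the barrier and 1.22 Å in the final form. In the starting form C1-C5 is 1.51 Å, at the top of the barrier 1.50 Å, in the final form 1.51 Å. The twist about C1-C5 (zero when flat) goes from about 15° in the starting form to about 0° at the top of the barrier and to about 15° in the final form.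

That leaves the energy. Energies are gas-phase electronic energy, measured from the starting form. The turn runs over an 18.0 kcal/mol barrier. The barrier rests on a single initial conformer. The guess for the barrier, 15.5 kcal/mol, came out 2.5 kcal/mol too low. The end lies at 0.0 kcal/mol against the start, which counts as level. C3 and C6 are alike in the drawing, so any gap between the ends comes from the shape of the rest. Just one of the two paths over the top was computed.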